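Let us put the step on the board: `CO[Si:9]OC.CC[SiH3:2]>>CC[SiH2:2][SiH:9](OC)OC`. Two bonds have to form, Si9-Si2 and Si9-H2, and one has to break, Si2-H2. As drawn, from left to right, this step is an insertion of a silylene into the Si-H bond of a hydrosilane. The silylene in this step bears two groups bonded through oxygen on its silicon. To keep our bearings, partner A is `CO[Si:9]OC`, which bears Si9, and partner B is `CC[SiH3:2]`, which bears H2 and Si2.

Now we look around the reacting atoms. As drawn, Si9 has just two neighbours, both oxygen atoms. Si2 carries an ethyl group and two hydrogens besides H2, and all three stay on Si2 in the product. Reading the product, we find four neighbours on Si9: Si2, H2 and the two oxygens.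

So we have some questions to put. How long are the three bonds at the transition state? How far has each one moved there? Which partner gives electrons? How high is the climb, and where does the step end?

We start with the geometry. The optimised structure has lengths of 2.38 Å for Si9-Si2 and 1.80 Å for Si9-H2 and 1.73 Å for Si2-H2 at the transition state. For reference, the path opens with Si2-H2 at 1.49 Å at the reactant end of the path. It closes with Si9-Si2 at 2.34 Å at the product end of the path and Si9-H2 at 1.50 Å.

Next we want a measure of progress. The charges are IAO charges and the bond orders are of Wiberg's kind, in the IAO basis, at B3LYP-D3(BJ)/def2-SVP. Which of the new bonds has come further? At the transition state, Si9-H2 is less advanced than Si9-Si2. In numbers, Si9-Si2 has covered 74% of the way to its product bond order at the transition state, and Si9-H2 has covered 57% of the way to its product bond order. For the bond that breaks, Si2-H2 has covered 59% of the way to its product bond order.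

Where does this put the saddle point between reactants and product? On average the three forming and breaking bonds stand at 63% of their change in bond order, and the saddle point is late. The path runs in one stage, with a synchronicity of 0.91 at the transition state.

Now the electrons. The frontier orbitals offer us two pairings, and the gap from the HOMO of partner A to the LUMO of partner B at B3LYP-D3(BJ)/def2-SVP, 7.6 eV, is larger than the gap from the HOMO of partner B to the LUMO of partner A at B3LYP-D3(BJ)/def2-SVP, 7.2 eV. Following the charge itself, partner A has given up 0.04 e of charge at the transition state, and partner B has taken up 0.04 e of charge at the transition state.

That leaves the energies. The level is ωB97X-D/def2-SVP//B3LYP-D3(BJ)/def2-SVP in the gas phase, the energies are given in electronic energy and a barrier is counted from the separated molecules, unless something else is named. The calculation gives a 23.5 kcal/mol barrier in electronic energy above the separated molecules at ωB97X-D/def2-SVP//B3LYP-D3(BJ)/def2-SVP in the gas phase. The step closes with a reaction energy that comes to -29.3 kcal/mol in electronic energy between the separate, relaxed molecules of the two sides at ωB97X-D/def2-SVP//B3LYP-D3(BJ)/def2-SVP in the gas phase.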